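`C[C@:3]1(c2ncco2)[CH:2]=[CH:9][O:5]1`

The bonds to change are O5-C3, which has to break, and C2-C3, C9-C2 and O5-C9, which have to change their order, all in `C[C@:3]1(c2ncco2)[CH:2]=[CH:9][O:5]1>>C/[C:3](c1ncco1)=[CH:2]/[CH:9]=[O:5]`. As drawn, from left to right, this step is a four-electron ring opening of a 2H-oxete. The reactant is a four-membered ring of C3, C2, C9 and O5, with a double bond between C2 and C9. C3 is the saturated carbon of this ring: it carries a methyl group and an oxazole ring, joined through the oxazole carbon that stands between its nitrogen and its oxygen, and it is a stereocentre, drawn with one configuration. C2 and C9 each carry one hydrogen. O5-C3 breaks, and the ring opens. C2-C3 rises to a double bond. C9-C2 drops to a single bond. O5-C9 rises to a double bond, and C9 becomes an aldehyde carbon. The product is an open-chain unsaturated aldehyde. C3 is now an alkene carbon bearing the methyl group and the oxazole ring, and its stereocentre is gone. The drawing fixes the new double bond with C9 across from the methyl group, on the side of the oxazole ring. Every structure stays as optimised in the gas phase; a solvent model changes the energy alone; all barriers rest on electronic energies from B3LYP-D3(BJ)/def2-SVP; as its zero a barrier has the reactant at its lowest located minimum. This step has a barrier of 19.6 kcal/mol in the gas phase and one of 18.0 kcal/mol in a conductor-like polarizable continuum model of acetonitrile; the shift with the change of medium is -1.6 kcal/mol. Across the 318 steps counted in this class, the median shift of the barrier is -1.7 kcal/mol; eight of ten lie between -2.4 kcal/mol and -0.8 kcal/mol; this step belongs to those counted and lies within that span. For a further step that belongs to this class, the estimate of the barrier in the conductor-like model of acetonitrile is the value in the gas phase less 1.7 kcal/mol; the margin that goes with the estimate is 0.9 kcal/mol, the span's greatest distance from the median; the margin speaks of the shift alone and leaves open whether the continuum model is right; at 0.9 kcal/mol the margin is over half of the median's 1.7 kcal/mol: the rule says which way the barrier shifts rather than how far. Taking this step as the case, 19.6 kcal/mol less 1.7 kcal/mol is 17.9 kcal/mol, while the conductor-like model of acetonitrile gives 18.0 kcal/mol; the gap, 0.1 kcal/mol, lies inside the margin; the barrier in the gas phase, left as it is, lies 1.6 kcal/mol from the value computed in the conductor-like model of acetonitrile.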